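`O=[N+]([O-])c1ccc([C:1]2=[CH:3][C@H:8]3[O:7][C:10](=O)[C@:11]2(C(F)(F)F)[CH:6]=[CH:9]3)cc1>>O=[C:10]=[O:7].O=[N+]([O-])c1ccc(-[c:1]2[c:11](C(F)(F)F)[cH:6][cH:9][cH:8][cH:3]2)cc1`

`O=[N+]([O-])c1ccc([C:1]2=[CH:3][C@H:8]3[O:7][C:10](=O)[C@:11]2(Cl)[CH:6]=[CH:9]3)cc1>>O=[C:10]=[O:7].O=[N+]([O-])c1ccc(-[c:1]2[c:11](Cl)[cH:6][cH:9][cH:8][cH:3]2)cc1`

Taken from left to right as drawn, the one reaction is a retro-Diels-Alder loss of carbon dioxide from the bicyclic adduct of a 2-pyrone and an alkyne and so is the other.

The single change between the two structures is the group on C11: the trifluoromethyl member carries a trifluoromethyl group there, the chloro member a chlorine atom. In each member the left-hand side is one molecule, a bicycle with C8 and C11 as its bridgeheads. Three bridges join them: C1 and C3, double-bonded to each other, with the nitrophenyl group on C1; C6 and C9, also double-bonded to each other; and the lactone link of O7 and the carbonyl carbon C10, with O7 on C8 and C10 on C11. The right-hand side of each member is two molecules: carbon dioxide, which holds C10 and O7, and a biaryl in which C1, C3, C8, C9, C6 and C11 make up a benzene ring.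

Two bonds are gone on the right-hand side in both members: C11-C10 and C8-O7. No pair of atoms is bonded on the right-hand side that is unbonded on the left-hand side. O7-C10 rises to a double bond. C11-C6, C11-C1, C9-C8 and C8-C3 gain double-bond character, and C6-C9 and C1-C3, drawn double on the left-hand side, belong to the benzene ring on the right-hand side.

On the left-hand side the changed group sits directly on C11, an atom whose bond to C10 breaks; C8-O7 lies further off, at the opposite bridgehead. On the right-hand side the group sits on C11 as a ring substituent, next to C1 and opposite C8.

The four numbers rest on the structures optimised at B3LYP-D3(BJ)/def2-SVP; which member has the lower, that is the more negative, reaction energy is said only for differences above 1.0 kcal/mol; one definition serves both members: right-hand side less left-hand side, taken between the separate, relaxed molecules of the two sides; what is compared throughout is the electronic reaction energy in the gas phase.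

Taken at M06-2X/def2-TZVP, the reaction energy is -49.5 kcal/mol in the trifluoromethyl member's case and -51.1 kcal/mol in the chloro member's: a difference of 1.6 kcal/mol, and the chloro member lies lower.

At ωB97M-V/def2-TZVP the trifluoromethyl member shows a reaction energy of -46.8 kcal/mol, the chloro member one of -48.2 kcal/mol; the two differ by 1.4 kcal/mol, with the chloro member the lower.

Run the chloro member's reaction forwards and the trifluoromethyl member's backwards, on paper: the energy of that exchange is the chloro member's reaction energy less the trifluoromethyl member's.

Putting ωB97M-V/def2-TZVP in place of M06-2X/def2-TZVP shifts the trifluoromethyl member's reaction energy by +2.7 kcal/mol and the chloro member's by +2.9 kcal/mol: the difference goes from -1.6 kcal/mol to -1.4 kcal/mol, a change of 0.2 kcal/mol.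

The count for this class covers 326 pairs built from 245 reactions: 0.2 kcal/mol is the median size of a difference's change, 2.7 kcal/mol that of a reaction energy's shift; in eight pairs out of ten the change is 0.3 kcal/mol or less; of 242 pairs with a lower member at M06-2X/def2-TZVP, that member is still the lower at ωB97M-V/def2-TZVP in 228, the other one in none, and the call is too close in 14; this pair was itself counted.

If the pair is a new one of this class, no correction is applied: the difference at M06-2X/def2-TZVP is taken over at ωB97M-V/def2-TZVP, and eight times out of ten that misses by 0.3 kcal/mol or less; the lower member stays the lower in 228 of 242 pairs that can be ranked; single reaction energies are shifted at least twice as much, 2.7 kcal/mol against 0.2 kcal/mol in the median; the accuracy of either level is not what these counts test.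

This pair's own difference changes by 0.2 kcal/mol between the two settings, within the rule's 0.3 kcal/mol; and the chloro member keeps the lower reaction energy from M06-2X/def2-TZVP to ωB97M-V/def2-TZVP.

How often such an estimate holds was counted on some computed cases of the class; for further cases it may hold less often.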